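In `CNC(=O)[C@@H]1C[C@@H:9]2[C:1](C(=O)OC)=[CH:2][C@H:4]1[C:3](=O)[O:5]2>>CNC(=O)[C@@H]1C[CH:9]=[C:1](C(=O)OC)[CH:2]=[CH:4]1.O=[C:3]=[O:5]`, C4-C3 and C9-O5 have to break, C1-C9, C4-C2 and O5-C3 each rise to a double bond, and C2-C1 drops to a single bond. The step drawn here, read from left to right, is a retro-Diels-Alder loss of carbon dioxide from the bicyclic adduct of a 2-pyrone and an alkene. The reactant is a bicyclic lactone whose two bridgeheads, C9 and C4, each bear one hydrogen. Three bridges of two atoms join them. One is the alkene of C1 and C2, where C1 bears the methyl ester group and C2 bears one hydrogen. Another is the lactone unit, with O5 bonded to C9 and the carbonyl carbon C3 bonded to C4. The remaining bridge is saturated: a methylene carbon on C9 and, on C4, a methine carbon that bears the methylamide group. The lactone ring has six atoms, C9, C1, C2, C4, C3 and O5, and the carbocycle has six as well: C9, C1, C2, C4, the methine carbon and the methylene carbon. What is new in the organic product is a conjugated diene running from C9 through C1 and C2 to C4 in the carbocycle. C9 and C4 are now alkene carbons with one hydrogen each and have ceased to be stereocentres, and the ester group stands on C1, an inner carbon of the diene. C3 and O5 leave as carbon dioxide, in which C3 bears two oxygen atoms. Gas phase, electronic energies, barriers from the reactant at its lowest located minimum; the geometries come from B3LYP-D3(BJ)/def2-SVP. At B3LYP-D3(BJ)/def2-SVP this step's barrier is 30.6 kcal/mol, at B3LYP-D3(BJ)/def2-TZVP 28.3 kcal/mol: a move by -2.3 kcal/mol. Over 244 steps of the class, computed alike, that change has a median of -2.4 kcal/mol; its middle eight tenths run from -3.0 kcal/mol to -1.9 kcal/mol: this step lies inside that span. The barrier at B3LYP-D3(BJ)/def2-TZVP of a next step computed alike is estimated by its barrier at B3LYP-D3(BJ)/def2-SVP with the class's median added, give or take 0.6 kcal/mol: of the steps counted, eight of ten or more bear that out. Left as it stands, this step's 30.6 kcal/mol at B3LYP-D3(BJ)/def2-SVP lies 2.3 kcal/mol from its barrier at B3LYP-D3(BJ)/def2-TZVP; with the median added the sum reads 28.2 kcal/mol and misses by 0.1 kcal/mol: within the allowance. This step belongs to the 244 steps counted. This step's barrier is better taken from ωB97M-V/def2-TZVP, which on the same geometries gives 37.3 kcal/mol.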